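`CC(C)(C)[N+:2](=[CH2:6])[O-:4].C[C:7]#[CH:1]`

A tert-butyl group sits on the nitrogen N2 of the nitrone `CC(C)(C)[N+:2](=[CH2:6])[O-:4]`, and the same nitrogen carries the methylene carbon C6 through a double bond and the oxygen O4 through a single bond. As drawn, N2 bears a formal positive charge and O4 a formal negative one, while C6 has two hydrogens and no substituent. The partner, propyne `C[C:7]#[CH:1]`, has a methyl group on C7 and a hydrogen on C1, with a triple bond between those two carbons. The methyl group and the hydrogen make the two ends of the triple bond distinct, so the drawing allows two pairings with the ends of the nitrone. The product `CC(C)(C)[N:2]1[CH2:6][C:7](C)=[CH:1][O:4]1` shows which pairing this step concerns: C6 is bonded to C7, the carbon with the methyl group, and O4 is bonded to C1, the carbon with the hydrogen. The product is a ring of five atoms as drawn, running N2, C6, C7, C1, O4 and back to N2. Two bonds form, C6-C7 and O4-C1, and no bond breaks as drawn. The formal charges are gone from the product, where N2 and O4 are neutral. The tert-butyl group stays on N2, the methyl group stays on C7, and C1 keeps its hydrogen. At the saddle point of this step, the reacting atoms form a ring of five atoms. How high is the barrier to that saddle point?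

Energies are electronic, at B3LYP-D3(BJ)/def2-SVP; the barrier is counted from the complex of the two partners; each number in a solvent rests on single points at the gas-phase geometries and is set against the gas phase; 0.5 kcal/mol or less counts as about the same. In the calculation, the addition of the nitrone to propyne has a barrier of 18.4 kcal/mol in the gas phase. With the conductor-like model, acetonitrile raises the barrier by 2.1 kcal/mol; toluene raises it by 1.2 kcal/mol. With SMD, acetonitrile raises the barrier by 1.9 kcal/mol; toluene raises it by 1.1 kcal/mol. For each solvent the two continuum models, the conductor-like one and SMD, give barriers within 0.5 kcal/mol of each other. C6 and C7 are the two carbons of one new bond, and O4 and C1 are the two atoms of the other new bond. The charges are IAO charges. The labelled atoms are the nitrogen N2, the oxygen O4 and the methylene carbon C6 of the nitrone and the two triple-bond carbons C7 and C1 of propyne; at them C6-C7 and O4-C1 form, C6-N2 drops to a single bond and C7-C1 drops to a double bond. At the transition state the labelled atoms bear 0.28 e less charge, signs aside, than at the reactant end of the path. Take 100 steps computed alike whose labelled atoms bear over 0.10 e less charge, signs aside, at the transition state: acetonitrile in the conductor-like model lowers the barrier in 31 of them, leaves it about the same in 36 and raises it in 33; this step is among the 33 with the higher barrier; in SMD acetonitrile raises this step's barrier.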